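`c1cc([C:6]([CH2:1][C:4](=[O:7])[O-:9])=[O:3])ccn1`

What can be claimed before any energy is known? Only what the drawing shows. C1 is a methylene carbon with two neighbours: the carboxylate carbon C4 and the ketone carbon C6. C6 also bears O3 and an aromatic ring. The 4-pyridyl member starts from `O=C([O-])CC(=O)c1ccncc1`, and the 4-acetylphenyl member starts from `CC(=O)c1ccc(C(=O)CC(=O)[O-])cc1`. Drawn with labels, the step of the 4-pyridyl member is `c1cc([C:6]([CH2:1][C:4](=[O:7])[O-:9])=[O:3])ccn1>>[O:7]=[C:4]=[O:9].c1cc([C:6](=[CH2:1])[O-:3])ccn1`, and the 4-acetylphenyl member loses carbon dioxide in the same way. C4-C1 breaks. In the same step C1-C6 and C4-O9 rise to double bonds and C6-O3 drops to a single bond.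

The one change is the group on C6. In one member a pyridine ring has its nitrogen para to C6, and in the other a benzene ring carries an acetyl group para to C6. That group stands on an atom next to C1, on neither end of the breaking bond.

What should swapping the ring do to the barrier? The forecaster reasoned that negative charge would build on O3 and the carbon skeleton. It reasoned that the barrier would depend on how well the ring took up that charge. The forecaster judged both rings to be withdrawing, so the difference would be one of degree. The forecaster argued that a ring nitrogen would be a stronger sink for charge than an acetyl group acting from outside the ring. The forecaster expected the 4-pyridyl member to have the lower barrier, and it guessed how wide the gap between the two would be.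

Now the energies: energies are given in electronic energy at ωB97M-V/def2-TZVP//B3LYP-D3(BJ)/ma-def2-SVP (with p functions on hydrogen) in a conductor-like polarizable continuum model of water and a barrier is counted from the reactant at its lowest located minimum, unless something else is named; the geometries were optimised in that medium too. On which member has which place, the blind forecast that the 4-pyridyl member would have the lower barrier holds: the barrier in electronic energy above the reactant at its lowest located minimum at ωB97M-V/def2-TZVP//B3LYP-D3(BJ)/ma-def2-SVP (with p functions on hydrogen) in a conductor-like polarizable continuum model of water for the 4-pyridyl member, 21.7 kcal/mol, is lower than that for the 4-acetylphenyl member, 23.0 kcal/mol. The blind forecast of 1.2 kcal/mol for the gap by which the 4-pyridyl member would lie below the other, both barriers taken in electronic energy above the reactant at its lowest located minimum at ωB97M-V/def2-TZVP//B3LYP-D3(BJ)/ma-def2-SVP (with p functions on hydrogen) in a conductor-like polarizable continuum model of water, came out 0.1 kcal/mol too small, which counts as a hit. Read from one member to the other, the barrier in electronic energy above the reactant at its lowest located minimum at ωB97M-V/def2-TZVP//B3LYP-D3(BJ)/ma-def2-SVP (with p functions on hydrogen) in a conductor-like polarizable continuum model of water of the 4-acetylphenyl member lies 1.3 kcal/mol above that of the 4-pyridyl member.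

A barrier is one number, and a sceptic wants to see the structure at the top of it. For the bonds, the bond orders are of Wiberg's kind, in the IAO basis, at B3LYP-D3(BJ)/ma-def2-SVP (with p functions on hydrogen). The bond to ask about is C4-C1, which breaks in both members and has C1 at one end, the atom joined to C6. C4-C1 at the transition state of the 4-pyridyl member, 2.46 Å, and that bond at the transition state of the 4-acetylphenyl member, 2.49 Å, are about the same. Where on the path do the two saddle points stand? The transition state is late in both members.

What remains to be known is where the step ends, with carbon dioxide and the other product apart. The reaction energy in electronic energy between the separate, relaxed molecules of the two sides at ωB97M-V/def2-TZVP//B3LYP-D3(BJ)/ma-def2-SVP (with p functions on hydrogen) in a conductor-like polarizable continuum model of water for the 4-pyridyl member, 20.7 kcal/mol, is lower than that for the 4-acetylphenyl member, 22.4 kcal/mol.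

Does the order of the two barriers hang on the level used for the energies? The barrier in electronic energy above the reactant at its lowest located minimum at B3LYP-D3(BJ)/ma-def2-SVP (with p functions on hydrogen) in a conductor-like polarizable continuum model of water for the 4-acetylphenyl member, 22.9 kcal/mol, is higher than that for the 4-pyridyl member, 21.5 kcal/mol.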